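`[N-:8]=[N+:3]=[O:2].CC(=O)C1=CC(=O)[CH:9]=[CH:1]C1=O`

Let us put the bond changes on the board. O2-C9 forms and N8-C1 forms. That is the whole of what has to be made, and as drawn no bond is cut outright. The rest is a matter of bond order. C9-C1 and O2-N3 each drop to a single bond, and N8-N3 and O2-N3 sit inside the three-atom partner that supplies both reacting ends.

Now the molecules. The three-atom partner is `[N-:8]=[N+:3]=[O:2]`, with a formal negative charge on the terminal nitrogen N8, a formal positive charge on the middle nitrogen N3, and O2 at the other end. The other partner is `CC(=O)C1=CC(=O)[CH:9]=[CH:1]C1=O`, a six-membered ring with two ring carbonyl groups and an acetyl group. It has two ring double bonds. The one bearing the acetyl group stays as it is; the one that reacts is C9-C1, where each carbon carries a hydrogen and each is joined to a ring carbonyl carbon. The product is `CC(=O)C1=CC(=O)[C@H:9]2[O:2][N:3]=[N:8][C@H:1]2C1=O`. In it O2, N3, N8, C1 and C9 close a new five-membered ring fused to the old one. At the saddle point the reacting atoms form a ring of five atoms as well.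

What is open? How many stages does the path have? Where on it does the transition state lie? How far have the two new bonds come there, and how high is the top?

Two conventions before we walk. For the bookkeeping of bonds, the charges are IAO charges and the bond orders are of Wiberg's kind, in the IAO basis. For the energies, unless something else is named, an energy here is an electronic energy at B3LYP-D3(BJ)/def2-SVP in the gas phase, and a barrier is counted from the complex of the two partners.

On the number of stages, the path has a single stage. We now go along it from the reactant end and stop shortly under the top, looking at the two gaps between the partners, oxygen to carbon and nitrogen to carbon. There, at 49% of the stretch of the path in which the bonds change the electronic energy at B3LYP-D3(BJ)/def2-SVP in the gas phase is 30.3 kcal/mol above the complex of the two partners, with O2-C9 at 2.03 Å (bond order 0.34), N8-C1 at 1.99 Å (0.42).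

Where is the top itself? In the calculation the transition state comes at 53% of the stretch of the path in which the bonds change, and judged by how far the bond changes have come, the transition state is central. For each new bond we can also ask where its own change has its midpoint: O2-C9 reaches half of its change at 60% of the stretch of the path in which the bonds change, and N8-C1 reaches half of its change at 53% of that stretch.

How high is the top, then? The path's own level yields a 30.5 kcal/mol barrier in electronic energy above the complex of the two partners at B3LYP-D3(BJ)/def2-SVP in the gas phase. A single-point energy on the same geometries puts beside it a 32.6 kcal/mol barrier in electronic energy above the complex of the two partners at ωB97M-V/def2-TZVP//B3LYP-D3(BJ)/def2-SVP in the gas phase.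

What remains is the product side. The thing to look at there is again the same pair of contacts, now that the five-membered ring is closing, and the energy that goes with them. Close to the end of the stretch, at 98% of the stretch of the path in which the bonds change the electronic energy at B3LYP-D3(BJ)/def2-SVP in the gas phase is 12.2 kcal/mol above the complex of the two partners, with O2-C9 at 1.55 Å (bond order 0.84), N8-C1 at 1.55 Å (0.91).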